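Bonds to make and break in `CC[C@@:4]1(c2ccc(Cl)cc2)[CH2:9][C:6](=O)[O:5]1>>CC[C:4](c1ccc(Cl)cc1)=[O:5].O=[C:6]=[CH2:9]`: C9-C4 and O5-C6 break, C9-C6 rises to a double bond, and C4-O5 rises to a double bond. The step drawn here, read from left to right, is a [2+2] cycloreversion of a beta-lactone to a ketene and a carbonyl compound.

Now the reactant, atom by atom. It holds one four-membered ring built from C4, O5, C6 and C9: C4 is bonded to O5 and to C9, and C6 is bonded to O5 and to C9. C4 is a quaternary ring carbon and a stereocentre. Beyond its two ring bonds it bears an ethyl group and a para-chlorophenyl group. C9 is a ring methylene carrying two hydrogens and no other group. C6 is the lactone carbonyl carbon, and its exocyclic oxygen carries no label, with the bond to that oxygen drawn as a double bond on both sides of the reaction. O5 is the ring oxygen, the link between C4 and C6. The chlorine stands on the benzene ring, para to the bond to C4, and the drawn reaction leaves that aryl ring as it is.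

On the right the four-membered ring is gone and two molecules stand in its place. One is the ketone `CC[C:4](=[O:5])c1ccc(Cl)cc1`: O5 is now its carbonyl oxygen, double-bonded to C4, which keeps the ethyl and para-chlorophenyl groups. The other is ketene, `[CH2:9]=[C:6]=O`: C9 is its methylene end, double-bonded to C6, which keeps the unlabelled oxygen.

Counted from the reactant at its lowest located minimum: electronic energies, gas phase, geometries from B3LYP-D3(BJ)/def2-SVP throughout. This step's barrier reads 47.8 kcal/mol at B3LYP-D3(BJ)/def2-SVP and 45.1 kcal/mol at B3LYP-D3(BJ)/def2-TZVP, a move by -2.7 kcal/mol. In its class, 161 steps computed alike, the same change comes to -2.7 kcal/mol in the median and to between -3.6 kcal/mol and -2.3 kcal/mol in eight of ten: this step lies inside that span. A next step of this class computed alike: its barrier at B3LYP-D3(BJ)/def2-SVP plus the class's median, give or take 0.9 kcal/mol, is what to expect at B3LYP-D3(BJ)/def2-TZVP: it held in eight of ten or more of these steps. Held against this step: the sum, 45.1 kcal/mol, lies 0.0 kcal/mol from the barrier at B3LYP-D3(BJ)/def2-TZVP, 45.1 kcal/mol: inside the allowance. B3LYP-D3(BJ)/def2-TZVP puts this step's barrier too low: on the same geometries ωB97M-V/def2-TZVP gives 54.8 kcal/mol.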